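`COc1ccc(/[CH:8]=[CH:6]\[CH2:1][O:9][C:5](C(F)(F)F)=[NH:3])cc1`

What barrier does the step below have in two calculations on one set of geometries, and where does that barrier stand among steps of its class? As drawn, a para-methoxyphenyl group sits on the alkene carbon C8 and a trifluoromethyl group sits on the imidate carbon C5: `COc1ccc(/[CH:8]=[CH:6]\[CH2:1][O:9][C:5](C(F)(F)F)=[NH:3])cc1>>COc1ccc([C@H:8]([CH:6]=[CH2:1])[NH:3][C:5](C(F)(F)F)=[O:9])cc1`. The step drawn here, read from left to right, is a [3,3]-sigmatropic rearrangement of an allylic imidate to an amide (the Overman type).

The reactant `COc1ccc(/[CH:8]=[CH:6]\[CH2:1][O:9][C:5](=[NH:3])C(F)(F)F)cc1` carries one open chain on its benzene ring. C8 bears that ring and one hydrogen, and a double bond joins it to C6, which bears one hydrogen. The alkene is drawn cis: the benzene ring on C8 and the methylene carbon C1 on C6 stand on the same side of the C6-C8 double bond. C1 carries O9, the singly bonded oxygen of the imidate. O9 is bonded to C5, which bears the trifluoromethyl group and a double bond to N3, and N3 bears one hydrogen. The chain of reacting atoms runs C8, C6, C1, O9, C5, N3, so its two ends are C8 and N3.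

In this step N3-C8 forms and O9-C1 breaks. C5-O9 rises to a double bond and N3-C5 drops to a single bond. C1-C6 rises to a double bond and C6-C8 drops to a single bond. At the saddle point the reacting atoms form a ring of six atoms, in a chair shape.

The product `[CH2:1]=[CH:6][C@H:8]([NH:3][C:5](=[O:9])C(F)(F)F)c1ccc(OC)cc1` is a trifluoroacetamide. Its new N3-C8 bond makes C8 a stereocentre as drawn, bearing the amide nitrogen, the benzene ring, one hydrogen and a vinyl group that ends in C1.

Gas phase, electronic energies, barriers from the reactant at its lowest located minimum; the geometries come from B3LYP-D3(BJ)/def2-SVP. Between B3LYP-D3(BJ)/def2-SVP and B3LYP-D3(BJ)/def2-TZVP this step's barrier moves by -3.4 kcal/mol: from 31.0 kcal/mol to 27.6 kcal/mol. That move has a median of -1.3 kcal/mol in its class (122 steps computed alike) and runs from -2.5 kcal/mol to -0.2 kcal/mol in eight of ten: this step lies under the lower end of that span. A next step of this class computed alike: its barrier at B3LYP-D3(BJ)/def2-SVP plus the class's median, give or take 1.2 kcal/mol, is what to expect at B3LYP-D3(BJ)/def2-TZVP: it held in eight of ten or more of these steps. For this step the sum is 29.7 kcal/mol and the barrier at B3LYP-D3(BJ)/def2-TZVP 27.6 kcal/mol: 2.1 kcal/mol apart, outside the allowance; with nothing added the two barriers lie 3.4 kcal/mol apart; this step is itself among the 122 steps counted. B3LYP-D3(BJ)/def2-TZVP puts this step's barrier too low: on the same geometries ωB97M-V/def2-TZVP gives 35.9 kcal/mol.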